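Notes on one silyl group and two ways round a five-membered ring. Both paths start from the same molecule, `c1coc([C:6]2=[CH:7][CH:5]=[CH:1][C@H:8]2[SiH3:3])n1`. Reading the labels, the ring runs C6, C7, C5, C1, C8 and back to C6, with double bonds between C6 and C7 and between C5 and C1. C8 is the saturated ring carbon: it carries the silyl group and one hydrogen. C6, next to it, carries the oxazole ring. Both paths break Si3-C8, and in both the silicon stays on the ring and lands on a neighbour of C8. C8 has two ring neighbours, C1 and C6, and these two atoms are the fork.

Path 1 is `c1coc([C:6]2=[CH:7][CH:5]=[CH:1][C@H:8]2[SiH3:3])n1>>c1coc([C:6]2=[CH:8][C@H:1]([SiH3:3])[CH:5]=[CH:7]2)n1`. Here Si3-C1 forms and Si3-C8 breaks. C8-C6 rises to a double bond and C5-C7 rises to a double bond, while C1-C5 drops to a single bond and C7-C6 drops to a single bond. The product is `[SiH3:3][C@@H:1]1[CH:5]=[CH:7][C:6](c2ncco2)=[CH:8]1`, with the silyl group on C1, a carbon bearing one hydrogen, and the oxazole ring still on a doubly bonded carbon.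

Path 2 is `c1coc([C:6]2=[CH:7][CH:5]=[CH:1][C@H:8]2[SiH3:3])n1>>c1coc([C@@:6]2([SiH3:3])[CH:8]=[CH:1][CH:5]=[CH:7]2)n1`. Here Si3-C6 forms and Si3-C8 breaks. C8-C1 rises to a double bond and C7-C5 rises to a double bond, while C6-C7 drops to a single bond and C5-C1 drops to a single bond. The product is `[SiH3:3][C:6]1(c2ncco2)[CH:8]=[CH:1][CH:5]=[CH:7]1`, in which C6 carries both the silyl group and the oxazole ring. Each product keeps the five-membered ring with two double bonds. The two drawings part at the receiving carbon: on path 1 it bears a hydrogen, on path 2 it bears the oxazole ring.

Open questions for later me: how far have the old and the new silicon-carbon bonds come at each transition state? How high is each barrier? And what tells the two transition states apart?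

Bonds come up now, and by bond order is meant the Wiberg bond order in the IAO basis, by charge the IAO charge, at B3LYP-D3(BJ)/def2-SVP. Take the move to C1. Si3-C1 has covered 52% of the way to its product bond order at the transition state of path 1, and Si3-C8 has covered 51% of the way to its product bond order. Now the move to C6. Si3-C6 has covered 55% of the way to its product bond order at the transition state of path 2, and Si3-C8 has covered 56% of the way to its product bond order.

Next, the heights. The setting, unless another is named: electronic energy, ωB97M-V/def2-TZVP//B3LYP-D3(BJ)/def2-SVP, the gas phase, with a barrier measured from the reactant at its lowest located minimum. With both paths starting from `[SiH3][C@@H]1C=CC=C1c1ncco1`, from path 1 to path 2 the barrier in electronic energy above the reactant at its lowest located minimum at ωB97M-V/def2-TZVP//B3LYP-D3(BJ)/def2-SVP in the gas phase goes up by 1.9 kcal/mol, from 13.1 kcal/mol to 15.0 kcal/mol. For this fork, path 1 is favoured over path 2, of the paths computed.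

Then the comparison of the two saddle points, one question at a time. Where does each one sit along its path? The transition state is central in both paths. What about the atoms that both paths share in the exchange, the silicon and the carbon it leaves? The two paths are about the same in the charge on Si3 and the charge on C8, all at the transition state. The receiving carbon is a different atom on each path, and that is the contrast worth writing down. The calculation shows C1 with a charge of -0.24 e at the transition state of path 1, beside C6 with a charge of -0.13 e at the transition state of path 2.

What about the two end points, measured against the shared start? The reaction energy in electronic energy between the reactant and the product, each at its lowest located minimum at ωB97M-V/def2-TZVP//B3LYP-D3(BJ)/def2-SVP in the gas phase on path 2, 6.4 kcal/mol, is higher than that on path 1, 1.1 kcal/mol.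

And the two barriers at the level of the geometries? The barrier in electronic energy above the reactant at its lowest located minimum at B3LYP-D3(BJ)/def2-SVP in the gas phase on path 1, 15.4 kcal/mol, is lower than that on path 2, 18.0 kcal/mol.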